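Read the drawing for what sits on and beside the reacting atoms: `Fc1ccccc1-c1ccc[n:6][c:4]1[N:8]=[N+:3]=[N-:5]>>Fc1ccccc1-c1ccc[n:6]2[n:5][n:3][n:8][c:4]12`. The step drawn here, read from left to right, is an azide-tetrazole ring closure. The starting molecule is a pyridine, a six-membered ring with one nitrogen, N6. C4 is the ring carbon beside N6, and it carries the azide group through N8. The azide is a chain of three nitrogens, N8, N3 and N5, drawn with a plus charge on the middle atom N3 and a minus charge on the end atom N5. On its other side, C4 is bonded to a ring carbon that holds the second substituent of the pyridine: a phenyl ring with a fluorine on the carbon neighbouring the link between the two rings. The other three ring carbons of the pyridine each carry a hydrogen. N6 carries no substituent and no drawn charge in the starting azide. Counting from N6 through C4, N8 and N3 to N5 gives a chain of five atoms, so joining its two ends closes a ring. The one new bond is N6-N5, and no bond is drawn as breaking. C4-N8 and N3-N5 stay in place and become bonds of the new ring. The product holds a five-membered ring of N6, N5, N3, N8 and C4, fused to the pyridine ring through the shared atoms C4 and N6. N6 now bears three ring bonds, N5 is bound to N6 and N3, and the drawn charges are gone. Geometries from B3LYP-D3(BJ)/def2-SVP; on them electronic energies in the gas phase, barriers from the reactant at its lowest located minimum. Between B3LYP/def2-SVP and B3LYP-D3(BJ)/def2-SVP this step's barrier moves by -0.6 kcal/mol: from 20.0 kcal/mol to 19.4 kcal/mol. Among the 355 steps of its class computed alike the median move is -0.6 kcal/mol; between -1.0 kcal/mol and -0.5 kcal/mol lie eight of ten: this step lies inside that span. A next step of this class computed alike: its barrier at B3LYP/def2-SVP plus the class's median, give or take 0.4 kcal/mol, is what to expect at B3LYP-D3(BJ)/def2-SVP: it held in eight of ten or more of these steps. For this step the sum is 19.4 kcal/mol and the barrier at B3LYP-D3(BJ)/def2-SVP 19.4 kcal/mol: 0.0 kcal/mol apart, within the allowance.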